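This step, `CC1C[O:6][CH2:3]1>>C[C@H]1C[O+:6]=[C-:3]1.[H][H]`, starts at C3, a ring methylene carbon that carries the two hydrogens H3a and H3b and stands next to the ring oxygen O6 on one side and next to the methyl-bearing ring carbon on the other. By its class are meant the steps of two public data sets, computed anew, that share its pattern of bonds formed, broken and changed in order between the same elements. The reactant `CC1C[O:6][CH2:3]1` is an oxetane with one methyl group: a four-membered ring of three carbons and one oxygen. The methyl group stands on the ring carbon across from the oxygen. That carbon is bonded to C3 and to the second ring methylene, and this second methylene is bonded to O6. As drawn, the methyl group and the second methylene keep all their bonds, and the atoms that react are C3, O6, H3a and H3b. Both hydrogens leave the same carbon. C3-H3a breaks and C3-H3b breaks. H3a-H3b forms, a new bond between the two atoms that sat on C3, and this gives the second product, the hydrogen molecule `[H][H]`. O6-C3 rises to a double bond. The other product `C[C@@H]1[C-:3]=[O+:6]C1` keeps the four-membered ring. In it, C3 bears no hydrogen and a formal negative charge, O6 bears a formal positive charge, and the carbon with the methyl group is drawn with a defined configuration. At the saddle point three of the four named atoms, C3, H3a and H3b, form a ring, and O6-C3 lies outside it. Electronic energies in the gas phase, barriers from the minimum at the reactant end of the path; both levels on geometries from B3LYP-D3(BJ)/def2-SVP. -2.8 kcal/mol: by so much this step's barrier moves from M06-2X/def2-TZVP, 93.6 kcal/mol, to ωB97M-V/def2-TZVP, 90.8 kcal/mol. Its class, 75 steps computed alike, has a median of -2.8 kcal/mol for that change, with eight of ten from -3.0 kcal/mol to -2.5 kcal/mol: this step lies inside that span. Add the class's median to a barrier at M06-2X/def2-TZVP: in eight of ten or more of these steps the sum lay within 0.3 kcal/mol of the barrier at ωB97M-V/def2-TZVP; on a next step of the class allow for as much. For this step too the sum came within the allowance: 90.8 kcal/mol, 0.0 kcal/mol from its barrier at ωB97M-V/def2-TZVP; without the median added the miss is 2.8 kcal/mol; this step is itself among the 75 steps counted.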